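As drawn in `COC(OC)[C:6]#[CH:3].C[S:5][OH:9]>>COC(OC)[C:6](=[CH2:3])[S@@:5](C)=[O:9]`, the alkyne carbon C6 bears a carbon that carries one hydrogen and two methoxy groups, and the alkyne carbon C3, at the other end of the triple bond, bears a single hydrogen. This first molecule is a terminal alkyne, and the substituted carbon next to C6 is an acetal carbon. The second molecule is methanesulfenic acid, in which S5 bears a methyl group and the oxygen O9, and O9 bears the hydrogen H9. The two molecules meet in one step as drawn, with five atoms at the reacting site: C3, C6, S5, O9 and H9. At the oxygen end, O9-H9 breaks, and H9 passes to the terminal carbon, where C3-H9 forms. At the inner alkyne carbon, C6-S5 forms, joining the sulfur of the acid to the carbon that holds the acetal carbon. The triple bond C3-C6 drops to a double bond. What is new in the product, a vinyl sulfoxide, is a methylene end at C3, which now bears two hydrogens, and a sulfur S5 doubly bonded to O9.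

This reaction's class has a card (a summary in numbers, counted over reactions of one class), which rests on 37 reactions of our own computing; each is, as drawn, a syn addition of a sulfenic acid to an alkyne over five centres, giving the vinyl sulfoxide; all of them pair ethyne with a sulfenic acid, or a terminal alkyne with methanesulfenic acid or another sulfenic acid; they have 10 to 16 non-hydrogen atoms in all. The card's reactions differ from one another in the group on the triple bond and the group on the sulfur of a sulfenic acid. Measured from the separated molecules, every barrier here is an electronic energy at ωB97M-V/def2-TZVP//B3LYP-D3(BJ)/def2-SVP in the gas phase. The card's median barrier is 13.1 kcal/mol, and eight of ten of its barriers lie between 11.6 kcal/mol and 16.1 kcal/mol. As an estimate for a member left out, the median of the others has a mean absolute error of 1.6 kcal/mol; for 73% of the members it lies within two kcal/mol. The card's estimate for this reaction, made without it, comes to 13.1 kcal/mol. Calculated, this reaction's barrier is 8.8 kcal/mol. This reaction's barrier falls under the lower end of the span of eight of ten of the card's barriers. The estimate came out 4.3 kcal/mol too high, a miss larger than the card's mean error of 1.6 kcal/mol. At the saddle point, C3-H9 spans 1.38 Å to 1.49 Å over the card's middle eight tenths, is estimated at 1.44 Å and calculated at 1.59 Å; C6-S5 spans 2.36 Å to 2.46 Å over the card's middle eight tenths, is estimated at 2.40 Å and calculated at 2.32 Å; O9-H9 spans 1.13 Å to 1.21 Å over the card's middle eight tenths, is estimated at 1.17 Å and calculated at 1.08 Å.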